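In `O=[C:3]=[CH:8]Br.CC(C)[CH:5]=[O:6]>>CC(C)[C@H:5]1[C@@H:8](Br)[C:3](=O)[O:6]1` the bonds to be made are C8-C5 and C3-O6, and the bonds that give up their double character are C8-C3 and C5-O6. As drawn, from left to right, this step is a [2+2] cycloaddition of a ketene with a carbonyl compound to a beta-lactone.

One reactant is bromoketene, `O=[C:3]=[CH:8]Br`. C3 carries no hydrogen and holds two double bonds, one to C8 and one to the unlabelled oxygen atom. C8 carries one hydrogen and one bromine atom. The other reactant is an aldehyde, `CC(C)[CH:5]=[O:6]`. Its carbonyl carbon C5 carries one hydrogen and an isopropyl group, and O6 is the carbonyl oxygen, bonded to C5 alone.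

The new carbon-carbon bond C8-C5 joins the bromine-bearing carbon of the ketene to the carbonyl carbon of the aldehyde. The new bond C3-O6 joins the central carbon of the ketene to the aldehyde oxygen. C8-C3 drops to a single bond, and C5-O6 drops to a single bond. The double bond from C3 to the unlabelled oxygen stands outside these changes and is drawn in both the reactant and the product. Neither hydrogen changes its carbon, and the bromine atom stays on C8. The two reactants give one molecule, with every atom of both retained.

The product `CC(C)[C@H:5]1[C@@H:8](Br)[C:3](=O)[O:6]1` holds a new four-membered ring of C3, C8, C5 and O6, with an exocyclic carbonyl group at C3. Its C5 and C8 are new stereocentres, each drawn with a defined configuration.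

Geometries from B3LYP-D3(BJ)/def2-SVP; on them electronic energies in the gas phase, barriers from the separated molecules. -0.6 kcal/mol: by so much this step's barrier moves from M06-2X/def2-TZVP, 25.0 kcal/mol, to ωB97M-V/def2-TZVP, 24.4 kcal/mol. Over 357 steps of the class, computed alike, that change has a median of -0.9 kcal/mol; its middle eight tenths run from -1.3 kcal/mol to 0.0 kcal/mol: this step lies inside that span. The barrier at M06-2X/def2-TZVP with the class's median added came within 0.9 kcal/mol of the barrier at ωB97M-V/def2-TZVP in eight of ten or more of these steps: allow for as much on a next step of the class. This step's own sum, 24.1 kcal/mol, misses its barrier at ωB97M-V/def2-TZVP by 0.3 kcal/mol: within the allowance.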